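Let us put the reaction on the board: `C/[CH:6]=[CH:3]/[CH:4]=[CH:1]/Cl.FC[CH:7]=[O:8]>>C[C@H:6]1[CH:3]=[CH:4][C@@H:1](Cl)[C@@H:7](CF)[O:8]1`. The chain `C/[CH:6]=[CH:3]/[CH:4]=[CH:1]/Cl` is a diene with a chlorine on C1 and a methyl group on C6, and its partner is the aldehyde `[O:8]=[CH:7]CF`. C7 is the aldehyde carbon and O8 its oxygen. Reading the drawing, C1-C7 forms and C6-O8 forms, so a six-membered ring with one oxygen closes. C7-O8, C1-C4 and C3-C6 drop to single bonds, and C4-C3 rises to a double bond.

Now the one change. In the second member the aldehyde is `[O:8]=[CH:7]Cc1cccnc1`. Where the fluoro member has a fluorine on the methylene attached to C7, the 3-pyridyl member has a pyridine ring on that same methylene. The change stands one atom away from C7, and the diene is the same in both members.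

What should such a group do from that distance? The forecaster reasoned that the aldehyde would be the electron-poor partner. It thought that fluorine would pull strongly through the methylene and make C7 more electrophilic. It expected the pyridyl ring to reach the carbonyl only weakly through that saturated carbon. The forecaster pictured an attractive contact between the flat ring and the diene, but it judged that this contact would be too slight to outweigh the pull of fluorine. The forecaster concluded that the fluoro member would have the lower barrier, and it guessed the size of the gap.

The level is ωB97M-V/def2-TZVP//B3LYP-D3(BJ)/def2-SVP in the gas phase, the energies are given in electronic energy and a barrier is counted from the separated molecules, unless something else is named. The blind forecast that the fluoro member would have the lower barrier does not hold: the barrier in electronic energy above the separated molecules at ωB97M-V/def2-TZVP//B3LYP-D3(BJ)/def2-SVP in the gas phase for the fluoro member, 21.5 kcal/mol, is higher than that for the 3-pyridyl member, 19.3 kcal/mol. As for the size of the gap, the blind forecast of 1.5 kcal/mol for the gap by which the fluoro member would lie below the other, both barriers taken in electronic energy above the separated molecules at ωB97M-V/def2-TZVP//B3LYP-D3(BJ)/def2-SVP in the gas phase, came out 3.7 kcal/mol too large. From one member to the other, the barrier in electronic energy above the separated molecules at ωB97M-V/def2-TZVP//B3LYP-D3(BJ)/def2-SVP in the gas phase of the 3-pyridyl member lies 2.2 kcal/mol below that of the fluoro member.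

Now we look at the two transition states, each endo, with the reacting atoms in a ring of six. The change stands beside C7, and the bond to ask about now is C1-C7, with C6-O8 then at the other end of the ring. We also want the charges on the reacting atoms. By bond order is meant the Wiberg bond order in the IAO basis, by charge the IAO charge, at B3LYP-D3(BJ)/def2-SVP. Across the pair, the two members are about the same in the C1-C7 distance, the C6-O8 distance, the charge on C1, the charge on C6, the charge on C7 and the charge on O8, all at the transition state. As for where each saddle point stands on the path, the transition state is central in both members.

Where does the step end? With the ring closed, the reaction energy in electronic energy between the separate, relaxed molecules of the two sides at ωB97M-V/def2-TZVP//B3LYP-D3(BJ)/def2-SVP in the gas phase for the fluoro member, -30.9 kcal/mol, and that for the 3-pyridyl member, -30.6 kcal/mol, are about the same. Finally we take the barriers at the level used for the geometries, where the barrier in electronic energy above the separated molecules at B3LYP-D3(BJ)/def2-SVP in the gas phase for the fluoro member, 15.9 kcal/mol, is higher than that for the 3-pyridyl member, 12.7 kcal/mol.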